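Start with what is drawn. The reactant `C[C@@H]([OH:6])[CH2:9][CH2:3][OH:7]` is a four-carbon chain with two hydroxyl groups. O6 sits on the carbon that also carries the methyl group, and it holds H6. Next along the chain comes C9, a methylene carbon bearing H9. Then comes C3, the terminal methylene carbon, which carries the other hydroxyl oxygen, O7. With its labels the molecule is `C[C@@H]([OH:6])[CH2:9][CH2:3][OH:7]`. The products are the dimethyl-substituted three-membered cyclic ether `C[C@H]1O[C@@H]1C` and water.

Six bonds have to change to get there. C3-O7 breaks and so do C9-H9 and O6-H6. In exchange, C3-H9 forms, which turns C3 into a methyl group. O6-C9 forms and makes the small ring, and O7-H6 forms and gives the water molecule. The reacting atoms make up a ring of six atoms at the transition state.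

What would one expect from the structures alone? The forecaster reasoned that loss of the oxygen group from a primary carbon would be very costly by itself, so the shift of H9 should go along with it. It reasoned that O6 would close the ring and would hand its proton to O7, so that neutral water should leave. With no acid, no solvent and a small ring to build, the forecaster expected a very costly step. The forecaster thought that the proton would move in a single motion, with the old oxygen-hydrogen bond loosening while the new one should grow alongside it. It reasoned that C3-O7 should be largely gone and H9 largely moved across before O6 could bond to C9, and that the transition state should therefore be late. The forecaster pictured ring closure and the end of the proton transfer as a second stage that would come after the top.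

Now the calculation, followed from the reactant end. A word on conventions: unless something else is named, an energy here is an electronic energy at B3LYP-D3(BJ)/def2-SVP in the gas phase, and a barrier is counted from the minimum at the reactant end of the path. For the bonding, the bond orders are of Wiberg's kind, in the IAO basis and the charges are IAO charges.

The place to look at the start is the leaving oxygen and the proton facing it: 2% into the stretch of the path in which the bonds change, the electronic energy at B3LYP-D3(BJ)/def2-SVP in the gas phase stands at 20.2 kcal/mol above the minimum at the reactant end of the path; C3-H9 is 2.14 Å long (bond order 0.01), O6-C9 is 2.33 Å long (0.03), O7-H6 is 1.60 Å long (0.15), C9-H9 is 1.11 Å long (0.93), O6-H6 is 0.98 Å long (0.74), C3-O7 is 1.72 Å long (0.87).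

Next comes the question of sequence among the six bonds. For the proton and the migrating hydrogen, along the path O7-H6 changes before C3-H9. For the leaving group and the ring closure, along the path O6-C9 lags behind C3-O7. On the two bonds to H6: the blind forecast that the two bonds would change together along the path holds: along the path O7-H6 and O6-H6 change together.

Where on this stretch does the top lie? In the computed path the transition state lies at 55% of the stretch of the path in which the bonds change. The blind forecast that the transition state would be late does not hold: judged by how far the bond changes have come, the transition state is central.

How high is the top? The path's own energy profile shows a barrier of 85.3 kcal/mol in electronic energy above the minimum at the reactant end of the path at B3LYP-D3(BJ)/def2-SVP in the gas phase. A single-point energy on the same geometry gives a barrier of 86.2 kcal/mol in electronic energy above the minimum at the reactant end of the path at ωB97M-V/def2-TZVP//B3LYP-D3(BJ)/def2-SVP in the gas phase. As for the height, the blind forecast of 72.0 kcal/mol for the barrier in electronic energy above the minimum at the reactant end of the path at B3LYP-D3(BJ)/def2-SVP in the gas phase lies 13.3 kcal/mol under the calculated value.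

What remains to inspect is the product end, where the small ring and the new methyl group are the things to check: 98% into the stretch of the path in which the bonds change, the electronic energy at B3LYP-D3(BJ)/def2-SVP in the gas phase stands at 42.2 kcal/mol above the minimum at the reactant end of the path; C3-H9 is 1.10 Å long (bond order 0.92), O6-C9 is 1.74 Å long (0.79), O7-H6 is 0.98 Å long (0.76), C9-H9 is 2.06 Å long (0.02), O6-H6 is 1.63 Å long (0.12), C3-O7 is 2.56 Å long (0.01).

Concerning the overall shape of the path, the blind forecast that the path would run in two stages does not hold: the path has a single stage.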